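Bonds to make and break, by label, come out of `O=[C:1]1[CH:7]=[CH:2][C@:6]1(F)C(F)F>>O=[C:1]=[CH:7]/[CH:2]=[C:6](\F)C(F)F`. The step drawn here, read from left to right, is an electrocyclic ring opening of a cyclobutenone to a vinylketene. One bond breaks: C1-C6, the ring bond between the ketone carbon C1 and the saturated carbon C6. No new pair of atoms gets joined on the product side, and the other changes are changes of bond type between atoms already bonded. C1-C7 rises to a double bond, which gives the ketene unit with C1 at its centre. C2-C6 rises to a double bond as well. C7-C2, the double bond of the ring, drops to a single bond and becomes the link between the ketene unit and the new alkene. The left-hand molecule is a four-membered ring ketone with one ring double bond; the right-hand molecule is an open chain. On the left, C6 is a stereocentre carrying a fluorine and a difluoromethyl group. On the right, C6 is an alkene carbon, and the double bond as drawn places the fluorine cis to C7 and the difluoromethyl group trans to it. The two reaction energies told here are taken between the reactant and the product, each at its lowest located minimum, as the product side's energy less the reactant side's; energies, geometries and harmonic frequencies alike come from B3LYP-D3(BJ)/def2-SVP, gas phase; the class is one in which one molecule becomes another. For this step the calculation gives a reaction energy of -8.4 kcal/mol in electronic energy and of -9.1 kcal/mol with zero-point energy: its correction is -0.7 kcal/mol. Zero-point energy is what vibrations hold even at absolute zero; no molecule is gained or lost here, so the correction reflects stiffer or softer vibrations, not more or fewer of them. For the 14,077 computed steps of whatever class in which one molecule becomes another, the largest with 26 non-hydrogen atoms, the median of the corrections is 0.0 kcal/mol and four in five fall between -0.9 kcal/mol and +1.8 kcal/mol; so a step of no known class is estimated by its electronic reaction energy unchanged, with 1.8 kcal/mol as the margin. -1.0 kcal/mol is the median correction of 919 counted steps of this one class; four in five of them lie from -1.3 kcal/mol to -0.6 kcal/mol; the step told here stands inside that range. The finer rule puts the reaction energy with zero-point energy of a further step of the class at its electronic reaction energy less 1.0 kcal/mol, margin 0.4 kcal/mol, that range's farthest reach from its median; both margins are on the correction between the two kinds of energy, neither on the level's own error. Here the rule by the count of molecules leaves -8.4 kcal/mol as it stands, and the calculation gives -9.1 kcal/mol: a gap of 0.7 kcal/mol, inside that rule's margin of 1.8 kcal/mol. The class's rule, worked likewise: -8.4 kcal/mol less 1.0 kcal/mol gives -9.4 kcal/mol, 0.3 kcal/mol from the computed -9.1 kcal/mol, inside the class's margin of 0.4 kcal/mol; on this step the class's rule is the closer of the two.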